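`CS(=O)(=O)[N:6]=[N+:2]=[N-:1].COC(=O)[CH:4]=[CH2:8]`

The bonds change in a ring of five atoms, N6, N2 and N1 from the azide and C4 and C8 from the alkene, and the reaction as drawn is `CS(=O)(=O)[N:6]=[N+:2]=[N-:1].COC(=O)[CH:4]=[CH2:8]>>COC(=O)[C@H:4]1[N:6](S(C)(=O)=O)[N:2]=[N:1][CH2:8]1`. The step drawn here, read from left to right, is a 1,3-dipolar cycloaddition of an azide to an alkene. N6 carries the sulfonyl group, C4 carries the ester group, and C8 is the methylene end of the alkene. N6-C4 and N1-C8 are the two new bonds. N6-N2 drops to a single bond, and C4-C8 drops to a single bond.

How high is the barrier of this step? What happens to that number when the kind of energy changes, and what happens when the count starts somewhere else? Which number do I quote?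

What follows is electronic energy at ωB97M-V/def2-TZVP on geometries from B3LYP-D3(BJ)/def2-SVP in the gas phase, with each barrier counted from the separated molecules, wherever nothing else is named. Start with the bare number: the step has a 17.0 kcal/mol barrier in electronic energy above the separated molecules at ωB97M-V/def2-TZVP//B3LYP-D3(BJ)/def2-SVP in the gas phase. Zero-point energy is the vibrational energy that a molecule keeps even in its lowest state. With that term included, the step comes out with an 18.5 kcal/mol barrier in electronic energy with zero-point energy above the separated molecules at ωB97M-V/def2-TZVP//B3LYP-D3(BJ)/def2-SVP in the gas phase. Enthalpy is the next kind along, and here the calculation has a 17.7 kcal/mol barrier in enthalpy above the separated molecules at ωB97M-V/def2-TZVP//B3LYP-D3(BJ)/def2-SVP in the gas phase. Moving on to free energy, the step shows a 32.8 kcal/mol barrier in free energy (harmonic, 1 atm) above the separated molecules at ωB97M-V/def2-TZVP//B3LYP-D3(BJ)/def2-SVP in the gas phase. Treating the low modes after Grimme, the step has a 32.8 kcal/mol barrier in free energy (low modes after Grimme, 1 atm) above the separated molecules at ωB97M-V/def2-TZVP//B3LYP-D3(BJ)/def2-SVP in the gas phase. Switching the standard state, the harmonic treatment gives a 30.9 kcal/mol barrier in free energy (harmonic, 1 M) above the separated molecules at ωB97M-V/def2-TZVP//B3LYP-D3(BJ)/def2-SVP in the gas phase. The Grimme treatment at that standard state gives a 30.9 kcal/mol barrier in free energy (low modes after Grimme, 1 M) above the separated molecules at ωB97M-V/def2-TZVP//B3LYP-D3(BJ)/def2-SVP in the gas phase.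

From where is the barrier counted? Every figure up to here starts from the separated molecules. The two partners also form a complex at the reactant end of the path, and that minimum is a starting point of its own. Counting from that complex, the calculation has a 24.3 kcal/mol barrier in electronic energy above the complex of the two partners at ωB97M-V/def2-TZVP//B3LYP-D3(BJ)/def2-SVP in the gas phase. For free energy the same start gives a 28.0 kcal/mol barrier in free energy (harmonic, 1 atm) above the complex of the two partners at ωB97M-V/def2-TZVP//B3LYP-D3(BJ)/def2-SVP in the gas phase. The gap between the two zeros has a figure of its own. Counted from the complex of the two partners the barrier in electronic energy at B3LYP-D3(BJ)/def2-SVP in the gas phase is 11.2 kcal/mol higher than counted from the separated molecules. Keep basis-set superposition in mind: with a double-zeta basis, partners that sit close use each other's basis functions, so the complex and the saddle point both come out a few kcal/mol too low relative to the separated molecules.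

That leaves where the step leads: the product `COC(=O)[C@@H:4]1[CH2:8][N:1]=[N:2][N:6]1S(C)(=O)=O` holds the closed ring, with N6 bearing the sulfonyl group and C4 bearing the ester group. The step has a reaction energy of -21.6 kcal/mol in electronic energy between the minima at the two ends of the path at ωB97M-V/def2-TZVP//B3LYP-D3(BJ)/def2-SVP in the gas phase. The path shows a reaction energy of -16.3 kcal/mol in electronic energy between the minima at the two ends of the path at B3LYP-D3(BJ)/def2-SVP in the gas phase.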